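Groups first. The azine `[cH:6]1[cH:5][n:7][n:4][cH:8][n:9]1` is a six-membered ring of three carbons and three nitrogens, each carbon with one hydrogen and no other substituent. Its reacting carbons are C5, with neighbours C6 and N7, and C8, with neighbours N4 and N9. The alkene `COC[C:3](C(=O)OC)=[CH2:1]` has the double bond C3-C1: C1 is a methylene end with two hydrogens, and C3 bears a methoxymethyl group and a methyl ester group. On the right stands `COC[C@@:3]1(C(=O)OC)[C@@H:5]2[CH:6]=[N:9][C@@H:8]([N:4]=[N:7]2)[CH2:1]1`, a single molecule that holds all the atoms of both. The step drawn here, read from left to right, is a Diels-Alder reaction of an azine with an alkene.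

Two bonds form, C5-C3 and C8-C1. The alkene carbon with the two groups bonds to the azine carbon next to C6, and the methylene end bonds to the azine carbon flanked by two nitrogens. C3-C1 drops to a single bond. In the azine ring, C6-C5, C5-N7, N4-C8 and C8-N9 each drop to a single bond, N7-N4 rises to a double bond, and C6-N9 rises to a double bond. On the product side C5 carries C6, N7, C3 and its hydrogen, and C8 carries N4, N9, C1 and its hydrogen. C3 carries C5, C1, the methoxymethyl carbon and the ester carbon, with no hydrogen. C5 and C8 are the bridgeheads of a bicycle with three two-atom bridges: C3 and C1, N7 and N4, C6 and N9. Any two bridges close a six-membered ring with the two bridgeheads. C3, C5 and C8 are drawn as stereocentres.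

By reaction energy is meant the difference between the separate, relaxed molecules of the two sides; the geometries come from B3LYP-D3(BJ)/def2-SVP and stay the same at both levels; the energies are electronic, in the gas phase. This step's reaction energy is -15.3 kcal/mol at M06-2X/def2-TZVP and -19.1 kcal/mol at ωB97M-V/def2-TZVP, a shift of -3.8 kcal/mol. Over 586 counted steps of this class, the median shift is -3.1 kcal/mol, with eight of ten between -3.7 kcal/mol and -2.6 kcal/mol; this step, one of those counted, lies under that span. On a further step of the class, its reaction energy at M06-2X/def2-TZVP less 3.1 kcal/mol stands for the one at ωB97M-V/def2-TZVP, allowing 0.6 kcal/mol (how far the span above reaches from its median); the margin is on the shift between the two levels alone, not on how accurate either level is. On this step: -15.3 kcal/mol less 3.1 kcal/mol gives -18.4 kcal/mol; the value computed at ωB97M-V/def2-TZVP is -19.1 kcal/mol; 0.7 kcal/mol apart, outside the margin.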